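Bonds to make and break in `COc1ccc(-c2cc[c:4](-[c:8]3[n:7][o:2][c:1](=O)[o:6]3)cn2)cc1>>COc1ccc(-c2cc[c:4]([N:7]=[C:8]=[O:6])cn2)cc1.O=[C:1]=[O:2]`: C4-C8 breaks and C4-N7 forms, so the pyridine carbon C4 changes partner, from the ring carbon C8 to the ring nitrogen N7; N7-O2 breaks and C1-O6 breaks, which opens the five-membered ring and releases C1 with O2. Note to self on the starting molecule: it is a dioxazolone carried on a pyridine. The five-membered ring runs C8, N7, O2, C1, O6 and back to C8. C1 stands between the two ring oxygens and carries a carbonyl oxygen outside the ring. C8 is bonded to N7, O6 and the pyridine carbon C4. On the pyridine side, C4 has a hydrogen-bearing ring carbon on each side, and one of those two is bonded to the pyridine nitrogen. Para to C4, the pyridine carries a phenyl ring with a methoxy group para to that link. New in the first product: C8-O6 rises to a double bond, and C4 now bears an isocyanate group through N7, with C8 as its central carbon and O6 as its terminal oxygen. O2-C1 rises to a double bond, and C1 leaves as carbon dioxide, holding O2 and its carbonyl oxygen.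

The numbers of 50 reactions of our own computing, each, as drawn, a loss of carbon dioxide from a dioxazolone to an isocyanate (the Lossen type), stand together on a card (a summary in numbers, counted over reactions of one class) of this reaction's class; these reactions all start from a 1,4,2-dioxazol-5-one whose position 3 bears a pyridin-3-yl ring with a group at its own position 6. The level is ωB97M-V/def2-TZVP//B3LYP-D3(BJ)/def2-SVP in the gas phase, the energies are electronic, and a barrier counts from the minimum at the reactant end of the path. The card's median barrier is 44.5 kcal/mol, and eight of ten of its barriers lie between 44.1 kcal/mol and 45.0 kcal/mol. For a member left out, the estimate by the others' median lies 0.3 kcal/mol from its calculated barrier on the mean; it comes within two kcal/mol for 100% of the members. Left out in its turn, this reaction is given 44.5 kcal/mol. Computed, this reaction's barrier comes to 44.6 kcal/mol. Among the card's barriers this one lies inside the span that holds eight of ten. The estimate missed by 0.1 kcal/mol, too low; that is smaller than the card's mean error of 0.3 kcal/mol. At the saddle point, C4-N7 spans 2.13 Å to 2.16 Å over the card's middle eight tenths, is estimated at 2.15 Å and calculated at 2.13 Å; C4-C8 spans 1.52 Å to 1.53 Å over the card's middle eight tenths, is estimated at 1.52 Å and calculated at 1.52 Å; N7-O2 spans 1.91 Å to 1.95 Å over the card's middle eight tenths, is estimated at 1.93 Å and calculated at 1.95 Å; C1-O6 spans 2.06 Å to 2.20 Å over the card's middle eight tenths, is estimated at 2.14 Å and calculated at 2.06 Å.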